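For the step `C[C@@:8]1([C:6](=O)c2c(F)c(F)c(F)c(F)c2F)[CH:9]=[CH:4][CH:7]=[CH:1]1>>C[C:8]1=[CH:1][CH:7]=[CH:4][C@H:9]1[C:6](=O)c1c(F)c(F)c(F)c(F)c1F`, which bonds are made and broken, what barrier does it have in two kinds of calculation, and what allowance belongs on a next step of its class? The bond C6-C9 has to be made and the bond C6-C8 has to be broken. The step drawn here, read from left to right, is a [1,5]-sigmatropic shift of an acyl group around a cyclopentadiene ring.

The reactant is a five-membered carbon ring, running C8, C9, C4, C7, C1 and back to C8. As drawn it has a double bond between C9 and C4 and a second double bond between C7 and C1, and the single bond C4-C7 links these two. C8 is the one saturated ring carbon. It bears no hydrogen: its two substituents are a methyl group and the acyl group, and it is not a stereocentre, as its two ring branches differ only in their labels. The acyl group is attached through its carbonyl carbon C6, which carries the oxygen and a pentafluorophenyl ring, with fluorine on all five free positions of that ring. C9 and C1 are the two ring neighbours of C8, and each of them, like C4 and C7, bears one hydrogen. C6 leaves C8 for C9, so the acyl group ends on the adjacent ring atom, with its oxygen and its pentafluorophenyl ring unchanged. In the ring, C8-C1 rises to a double bond, C4-C7 rises to a double bond, C9-C4 drops to a single bond and C7-C1 drops to a single bond. What is new in the product is a saturated C9, now bearing one hydrogen and the acyl group, and a C8 that keeps the methyl group as its one substituent.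

Counted from the reactant at its lowest located minimum: electronic energies, gas phase, geometries from B3LYP-D3(BJ)/def2-SVP throughout. The barrier of this step: 17.9 kcal/mol at B3LYP/def2-SVP; 18.1 kcal/mol at B3LYP-D3(BJ)/def2-SVP; the move, +0.2 kcal/mol. In its class, 136 steps computed alike, the same change comes to +0.4 kcal/mol in the median and to between -0.3 kcal/mol and +1.2 kcal/mol in eight of ten: this step lies inside that span. Between B3LYP/def2-SVP and B3LYP-D3(BJ)/def2-SVP the class's median move is small, +0.4 kcal/mol: on a next step of this class computed alike it is the allowance that counts: 0.8 kcal/mol around the barrier at B3LYP/def2-SVP with the median added, as in eight of ten or more of these steps. On this step itself 17.9 kcal/mol with the median added gives 18.3 kcal/mol, 0.2 kcal/mol from the 18.1 kcal/mol at B3LYP-D3(BJ)/def2-SVP: within that allowance; taken as it is, the barrier at B3LYP/def2-SVP misses that at B3LYP-D3(BJ)/def2-SVP by 0.2 kcal/mol; this step is one of the 136 steps counted.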